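Swap one group and leave everything else alone: the isobutyl group of `C#CC(C)(C)CC(C)C` becomes the phenyl group of `C#CC(C)(C)c1ccccc1`. Both alkynes meet the same partner, `F[C]F`, and the isobutyl member is drawn as `[F:6][C:4][F:5].CC(C)CC(C)(C)[C:2]#[CH:8]>>CC(C)CC(C)(C)[C:2]1=[CH:8][C:4]1([F:6])[F:5]`. Reading the labels, C4 is the carbon with the two fluorines, and C2 and C8 are the ends of the triple bond. Two bonds form, C4-C8 and C4-C2. The product holds a three-membered ring, and the triple bond C8-C2 ends up as the double bond of that ring.

Where is the change? C8 carries a hydrogen. C2 carries a carbon with two methyl groups, and the varied group hangs on that carbon. It stands on neither C2 nor C8, but one atom away from C2. What does a swap at that position do to the barrier? Does it reach the new bonds at C2 and C8? Does it alter where the step ends?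

What follows is electronic energy at ωB97M-V/def2-TZVP on geometries from B3LYP-D3(BJ)/def2-SVP in the gas phase, with each barrier counted from the separated molecules, wherever nothing else is named. Going from the phenyl member to the isobutyl member lowers the barrier in electronic energy above the separated molecules at ωB97M-V/def2-TZVP//B3LYP-D3(BJ)/def2-SVP in the gas phase by 1.5 kcal/mol, from 12.2 kcal/mol to 10.7 kcal/mol.

Now the two transition states, side by side. By bond order is meant the Wiberg bond order in the IAO basis, by charge the IAO charge, at B3LYP-D3(BJ)/def2-SVP. Where on the path does each one lie? The transition state is early in both members. The bond to ask about next is C4-C2, at the atom neighbouring the carbon with the group. Then comes C4-C8, at the end that carries the hydrogen. How far has each bond come in each member, and what charge do C4, C8 and C2 carry? The two members are about the same in the share of its change in bond order that C4-C8 has made, the share of its change in bond order that C4-C2 has made, the charge on C4, the charge on C8 and the charge on C2, all at the transition state.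

Then the end of the step, where the ring stands finished: the reaction energy in electronic energy between the separate, relaxed molecules of the two sides at ωB97M-V/def2-TZVP//B3LYP-D3(BJ)/def2-SVP in the gas phase for the phenyl member, -51.0 kcal/mol, and that for the isobutyl member, -51.9 kcal/mol, are about the same. Finally, the barrier in electronic energy above the separated molecules at B3LYP-D3(BJ)/def2-SVP in the gas phase for the isobutyl member, 3.6 kcal/mol, is lower than that for the phenyl member, 5.7 kcal/mol.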